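The ester `C[CH2:9][C@@H:7](C(F)(F)F)[O:2][C:8](C)=[O:3]` carries on C7 a trifluoromethyl group, one hydrogen and the ester oxygen O2, and C7 is a stereocentre as drawn. The neighbouring C9 bears a methyl group and two hydrogens, one of which is H9. O2 links C7 to the acetyl carbon C8, which holds a methyl group and the carbonyl oxygen O3. The step as drawn is `C[CH2:9][C@@H:7](C(F)(F)F)[O:2][C:8](C)=[O:3]>>C/[CH:9]=[CH:7]\C(F)(F)F.C[C:8](=[O:2])[OH:3]`. The step drawn here, read from left to right, is an ester pyrolysis (syn elimination of an acid from a carboxylic or carbonic ester). Two molecules stand on the product side. One is the alkene `C/[CH:9]=[CH:7]\C(F)(F)F`, with a methyl group and one hydrogen on C9, a trifluoromethyl group and one hydrogen on C7, and the methyl and trifluoromethyl groups cis across the double bond. The other is acetic acid `C[C:8](=[O:2])[OH:3]`, in which O2 is the carbonyl oxygen and O3 the hydroxyl oxygen bearing H9. H9 passes from C9 to O3: the H9-C9 bond breaks and H9-O3 is the new bond. C7-O2 breaks as well, and C7 is no longer a stereocentre. C9-C7 rises to a double bond, O2-C8 rises to a double bond, and C8-O3 drops to a single bond. At the transition state the atoms C9, C7, O2, C8, O3 and H9 form a ring of six atoms. A reaction energy is the difference between the separate, relaxed molecules of the two sides; the energies are electronic, in the gas phase; both levels are run on one set of geometries, from B3LYP-D3(BJ)/def2-SVP. At B3LYP/def2-SVP this step's reaction energy is 17.1 kcal/mol; at B3LYP-D3(BJ)/def2-SVP it is 21.5 kcal/mol; the shift is +4.4 kcal/mol. Among the 220 steps counted for this class, the shift has a median of +4.8 kcal/mol, eight of ten from +3.9 kcal/mol to +6.5 kcal/mol; this step is among those counted and lies inside that span. As to a further step of the class, the reaction energy at B3LYP-D3(BJ)/def2-SVP is estimated as the one at B3LYP/def2-SVP plus 4.8 kcal/mol, give or take 1.7 kcal/mol, as far as that span reaches from the median; that margin is on the change of level alone. Applied to this step, the rule turns 17.1 kcal/mol into 21.9 kcal/mol (plus 4.8 kcal/mol), where B3LYP-D3(BJ)/def2-SVP gives 21.5 kcal/mol; the difference, 0.4 kcal/mol, is inside the margin.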